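Student: In which order do the bonds change when `NCO` hands its amino group and its hydroxyl hydrogen to `C=C1CC1C`, and how high is the climb?

Tutor: Let us begin with what the drawings show. In `CC1C[C:5]1=[CH2:6]` the carbon C5 belongs to a three-membered ring and carries an exocyclic double bond to the methylene carbon C6. One of the other ring carbons bears a methyl group. In `[OH:2][CH2:1][NH2:3]` the carbon C1 is a methylene that holds both the hydroxyl oxygen O2 and the amino nitrogen N3, and H2 is the hydrogen on O2. The products are `CC1C[C:5]1([CH3:6])[NH2:3]` and `[O:2]=[CH2:1]`. Comparing the two sides, C6-H2 forms and C5-N3 forms, while O2-H2 breaks and C1-N3 breaks. C1-O2 rises to a double bond and C5-C6 drops to a single bond. At the transition state the reacting atoms form a ring of six atoms.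

A forecaster who saw only these structures reasoned as follows. The forecaster argued that nothing is ionised and that no intermediate needs to exist, so the path should pass over a single transition state in one continuous stage. It reasoned that the hydrogen motion would lead, so that O2-H2 would lengthen and cationic character would build up on C5. That character was expected to pull N3 across, with C1-N3 expected to give way afterwards as the carbonyl fragment departs. The forecaster thought that the transition state should sit midway along the path. The barrier was expected to be high, because the forecaster judged that the hydrogen would have to travel a long way from oxygen to carbon while a carbon-nitrogen bond is being broken.

Now we follow the calculation. Two conventions come first: the level is B3LYP-D3(BJ)/def2-SVP in the gas phase and the energies are given in electronic energy, unless something else is named; a barrier is counted from the complex of the two partners. Also, by bond order is meant the Wiberg bond order in the IAO basis, by charge the IAO charge.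

Look at where the four bonds stand at the reactant end of the stretch: at 1% of the stretch of the path in which the bonds change the electronic energy at B3LYP-D3(BJ)/def2-SVP in the gas phase is 17.4 kcal/mol above the complex of the two partners, with C6-H2 at 1.99 Å (bond order 0.05), C5-N3 at 2.29 Å (0.11), O2-H2 at 0.97 Å (0.80), C1-N3 at 1.46 Å (0.99). The next thing to ask is where the top of the path lies. On its location, the blind forecast that the transition state would be central does not hold: judged by how far the bond changes have come, the transition state is early. For the top itself the computed path has a barrier of 33.4 kcal/mol in electronic energy above the complex of the two partners at B3LYP-D3(BJ)/def2-SVP in the gas phase. A single-point energy on the same geometry yields a barrier of 35.0 kcal/mol in electronic energy above the complex of the two partners at ωB97M-V/def2-TZVP//B3LYP-D3(BJ)/def2-SVP in the gas phase. As for the height, the blind forecast of 40.0 kcal/mol for the barrier in electronic energy above the complex of the two partners at B3LYP-D3(BJ)/def2-SVP in the gas phase was 6.6 kcal/mol too high.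

What about the two bonds to the travelling hydrogen? Along the path O2-H2 and C6-H2 change together. That leaves the bond between the nitrogen and its old carbon. Regarding the sequence, the blind forecast that O2-H2 would change before C1-N3 along the path holds: along the path C1-N3 lags behind O2-H2.

Past the top, watch the distance between N3 and C1 in particular, and see what remains of the contact between H2 and O2: at 75% of the stretch of the path in which the bonds change the electronic energy at B3LYP-D3(BJ)/def2-SVP in the gas phase is 0.1 kcal/mol below the complex of the two partners, with C6-H2 at 1.10 Å (bond order 0.90), C5-N3 at 1.46 Å (0.99), O2-H2 at 1.97 Å (0.04), C1-N3 at 1.91 Å (0.40). Here and at the reactant end C5-N3 is slightly ahead of C6-H2 in bond order, so by this measure the guess that the hydrogen would move before N3 is pulled to C5 does not hold.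

One question is still open, namely the number of stages along the way. The blind forecast that the path would run in one stage holds: the path runs in one stage.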